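`N=[C:3]=[N:2]C/[CH:6]=[CH:7]\N`

Which bonds have to be made and broken among C7-C3, C6-N2, C7-C6 and N2-C3 when you read `N=[C:3]=[N:2]C/[CH:6]=[CH:7]\N>>[H]/N=[C:3]1/[N:2]2C[CH:6]2[CH:7]1N`? A carbon-carbon bond forms, a carbon-nitrogen bond forms, a carbon-carbon double bond becomes a single bond and a carbon-nitrogen double bond becomes a single bond: this pattern the step shares with the other members of its class, steps that start from one molecule, all from a public data set, all recomputed at one level. Of a structure only the changing bonds, and which of them have an atom in common, decide on membership; 9 non-hydrogen atoms is the largest member's size. What is the reactant? You are looking at one open chain, a carbodiimide unit joined through a methylene group to an alkene. C3 is the central carbon of that unit, and it carries a terminal imino nitrogen with its hydrogen on one side and N2 on the other. N2 carries the methylene group, and the methylene group is bonded to the alkene carbon C6. C6 holds one hydrogen, and its alkene partner C7 holds one hydrogen and an amino group. Which atoms get new partners? C7 is bonded to C3 in the product, so C7-C3 forms. C6 is bonded to N2, so C6-N2 forms. C7-C6 drops to a single bond, and N2-C3 drops to a single bond. What is new in the product, `[H]/N=[C:3]1\[CH:7](N)[CH:6]2C[N:2]12`? It has two rings: a four-membered ring holding C3, N2, C6 and C7, and a three-membered ring that the methylene group makes with C6 and N2. C3 now bears an imino group outside the ring. One level throughout, B3LYP-D3(BJ)/def2-SVP, gas phase, geometries and harmonic frequencies included; in this class one molecule passes through the saddle point; each barrier is taken from the minimum at the reactant end of the path. Vibrations keep half a quantum each even at absolute zero: the zero-point energy; its change on the way to the saddle point goes into the barrier. -0.5 kcal/mol: that is the correction of this step, whose barrier is 65.6 kcal/mol in electronic energy and 65.1 kcal/mol with zero-point energy. 77 steps of the class are counted: their median correction is -1.9 kcal/mol, and four of five run from -2.8 kcal/mol to -0.5 kcal/mol; this step's correction lies at the upper end of that range. With 1.9 kcal/mol taken off, the electronic barrier met the barrier with zero-point energy within 1.4 kcal/mol in at least four of five counted steps; the same serves for a further step of the class. On this step the rule predicts 63.7 kcal/mol, the calculation finds 65.1 kcal/mol, 1.4 kcal/mol away, inside the margin.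

How often such an estimate holds was counted on some computed cases of the class; for further cases it may hold less often.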